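On the azide `[N-:1]=[N+:7]=[N:6]c1ccc(F)cc1` the 4-fluorophenyl ring sits directly on N6, while N1 is the bare terminal nitrogen. On the alkene `[CH2:4]=[C:2](C)S(C)(=O)=O`, C2 carries a methyl group and a methylsulfonyl group, and C4 is a plain methylene end. The drawn reaction is `Fc1ccc([N:6]=[N+:7]=[N-:1])cc1.CS(=O)(=O)[C:2](C)=[CH2:4]>>CS(=O)(=O)[C@:2]1(C)[N:6](c2ccc(F)cc2)[N:7]=[N:1][CH2:4]1`. Two new bonds form: N6-C2 joins the aryl-bearing nitrogen to the substituted alkene carbon, and N1-C4 joins the terminal nitrogen to the methylene end. N6-N7 drops to a single bond, and C2-C4 drops to a single bond. The product ring has five atoms, with the aryl group and the sulfonyl group on neighbouring ring atoms.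

The second pair uses the azide `[N-:1]=[N+:7]=[N:6]c1c(F)c(F)c(F)c(F)c1F`, where every ring hydrogen has been replaced by fluorine. The alkene stays as it was. The change therefore sits in the group attached to N6, an atom that gains a bond in this step, and the fluorines themselves sit further off.

A synthetic chemist has three plain questions here. What happens to the barrier? Does the change show up at N6-C2, the bond starting from that nitrogen, or at N1-C4 on the other end? And where does the step finish?

Here the level is ωB97M-V/def2-TZVP//B3LYP-D3(BJ)/def2-SVP in the gas phase, energies are told in electronic energy and a barrier is measured from the separated molecules, save where something else is named. For the barrier, going from the 4-fluorophenyl member to the pentafluorophenyl member lowers the barrier in electronic energy above the separated molecules at ωB97M-V/def2-TZVP//B3LYP-D3(BJ)/def2-SVP in the gas phase by 3.8 kcal/mol, from 17.6 kcal/mol to 13.8 kcal/mol.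

Now the two forming bonds, starting from the nitrogen that holds the aryl ring. N6-C2 at the transition state of the 4-fluorophenyl member, 2.17 Å, is longer than N1-C4, 2.00 Å. On the other azide, N1-C4 at the transition state of the pentafluorophenyl member, 1.99 Å, is shorter than N6-C2, 2.18 Å. For the bond changes, the bond orders are of Wiberg's kind, in the IAO basis, at B3LYP-D3(BJ)/def2-SVP. Set side by side, the two members are about the same in the N6-C2 distance, the N1-C4 distance, the mean share of their change in bond order that the two forming bonds have made and the synchronicity, all at the transition state. As for the position along the path, the transition state is early in both members.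

Next comes the finished ring. The reaction energy in electronic energy between the separate, relaxed molecules of the two sides at ωB97M-V/def2-TZVP//B3LYP-D3(BJ)/def2-SVP in the gas phase for the 4-fluorophenyl member, -30.1 kcal/mol, is higher than that for the pentafluorophenyl member, -32.2 kcal/mol.

Read from the geometry calculation itself, the barrier in electronic energy above the separated molecules at B3LYP-D3(BJ)/def2-SVP in the gas phase for the 4-fluorophenyl member, 9.3 kcal/mol, is higher than that for the pentafluorophenyl member, 5.1 kcal/mol.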